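In `[H]/N=C(C)/[C:3](=[N:5]\[H])[CH2:8][CH2:1][CH3:2]` two imine carbons stand side by side. One bears a methyl group; the other, C3, bears the imine nitrogen N5 and a propyl chain that runs from C8 through C1 to the terminal methyl carbon C2. H2 is one of the hydrogens on C2. The products are `[H]/N=C(\C)[C:3]([NH2:5])=[CH2:8]` and ethene, `[CH2:2]=[CH2:1]`, so the chain is cut next to C8 and its two outer carbons leave as the alkene.

The bookkeeping can be read directly from the drawn structures. N5-H2 forms, while C2-H2 breaks and C8-C1 breaks. C1-C2 rises to a double bond in the departing ethene. C8-C3 rises to a double bond, and C3-N5 drops to a single bond, which turns the imine at C3 into an amino group on a terminal alkene. The second imine and its methyl group appear on both sides of the equation and take no part in these changes. At the saddle point the reacting atoms N5, H2, C2, C1, C8 and C3 form a ring of six atoms.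

The saddle point and the minima on both sides of it were optimised at B3LYP-D3(BJ)/def2-SVP; every other level treated below is a single point on those geometries. Two questions are open for this case. How does the barrier change when one of the other levels replaces that of the geometries? And what is the part of the dispersion term in the barrier?

A convention is needed before any energy is quoted: the level is B3LYP-D3(BJ)/def2-SVP in the gas phase and the energies are given in electronic energy, unless something else is named; a barrier is counted from the minimum at the reactant end of the path.

The dispersion term is taken up at the outset: at B3LYP-D3(BJ)/def2-SVP, in electronic energy, the D3(BJ) dispersion term moves the barrier, counted from the minimum at the reactant end of the path, by 0.6 kcal/mol, which counts as about the same. For the next level in the series, going from B3LYP-D3(BJ)/def2-SVP to M06-2X/def2-TZVP//B3LYP-D3(BJ)/def2-SVP, in electronic energy in the gas phase, raises the barrier, counted from the minimum at the reactant end of the path, by 4.7 kcal/mol. For the remaining level, going from B3LYP-D3(BJ)/def2-SVP to ωB97M-V/def2-TZVP//B3LYP-D3(BJ)/def2-SVP, in electronic energy in the gas phase, raises the barrier, counted from the minimum at the reactant end of the path, by 7.3 kcal/mol.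

The barriers themselves are given in the same order of levels. The calculation finds a barrier of 46.3 kcal/mol in electronic energy above the minimum at the reactant end of the path at B3LYP-D3(BJ)/def2-SVP in the gas phase. With the dispersion term left out, the result is a barrier of 46.9 kcal/mol in electronic energy above the minimum at the reactant end of the path at B3LYP/def2-SVP//B3LYP-D3(BJ)/def2-SVP in the gas phase. The third entry is a barrier of 51.0 kcal/mol in electronic energy above the minimum at the reactant end of the path at M06-2X/def2-TZVP//B3LYP-D3(BJ)/def2-SVP in the gas phase. The fourth is a barrier of 53.6 kcal/mol in electronic energy above the minimum at the reactant end of the path at ωB97M-V/def2-TZVP//B3LYP-D3(BJ)/def2-SVP in the gas phase.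

What separates the two ends of the path is a different quantity and is treated apart. The computed value is a reaction energy in electronic energy between the minima at the two ends of the path at B3LYP-D3(BJ)/def2-SVP in the gas phase that comes to 22.7 kcal/mol. The single points yield a reaction energy in electronic energy between the minima at the two ends of the path at B3LYP/def2-SVP//B3LYP-D3(BJ)/def2-SVP in the gas phase that comes to 20.8 kcal/mol. Next stands a reaction energy in electronic energy between the minima at the two ends of the path at M06-2X/def2-TZVP//B3LYP-D3(BJ)/def2-SVP in the gas phase that comes to 21.1 kcal/mol. The series closes with a reaction energy in electronic energy between the minima at the two ends of the path at ωB97M-V/def2-TZVP//B3LYP-D3(BJ)/def2-SVP in the gas phase that comes to 22.5 kcal/mol.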